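`C[N:5]1C[C:4](N)=[CH:9]N[C:2]1=O`

Question: what does replacing the methyl group on C4 by an amino group do to the barrier and to the transition state of this ring contraction?

Start with the structures as drawn. The amino member is `C[N:5]1C[C:4](N)=[CH:9]N[C:2]1=O` and the methyl member is `C[C:4]1=[CH:9]N[C:2](=O)[N:5](C)C1`. Both are six-membered rings in which the carbonyl carbon C2 is bonded to N5, which bears a methyl group. C4 is joined to C9 by a double bond and is linked to N5 through a methylene group. In the step `C[N:5]1C[C:4](N)=[CH:9]N[C:2]1=O>>C[N:5]1C[C@@:4]1(N)[C@H:9]1N[C:2]1=O`, C2-C9 forms, N5-C4 forms and N5-C2 breaks, which leaves two three-membered rings joined through C4-C9. The four reacting atoms make up a ring of four at the transition state. The varied group sits directly on C4, an atom that receives a new bond.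

The forecaster reasoned that positive character would build on C4 while the double bond to C9 is consumed. It reasoned that the lone pair of an amino group could donate into that developing centre, and that the same group would make C9 a better nucleophile toward C2. A methyl group was thought to offer only weak donation. The forecaster expected repulsion between the amino nitrogen and the lone pair of N5 to be secondary. The amino member would therefore have the lower barrier.

For the energies, the level is ωB97M-V/def2-TZVP//B3LYP-D3(BJ)/def2-SVP in the gas phase and the energies are given in electronic energy, unless something else is named; a barrier is counted from the minimum at the reactant end of the path. The calculation gives the effect of the exchange directly: the barrier in electronic energy above the minimum at the reactant end of the path at ωB97M-V/def2-TZVP//B3LYP-D3(BJ)/def2-SVP in the gas phase of the amino member lies 8.7 kcal/mol below that of the methyl member. On the order of the two members: the blind forecast that the amino member would have the lower barrier holds: the barrier in electronic energy above the minimum at the reactant end of the path at ωB97M-V/def2-TZVP//B3LYP-D3(BJ)/def2-SVP in the gas phase for the methyl member, 109.3 kcal/mol, is higher than that for the amino member, 100.6 kcal/mol. On the size of the gap: the blind forecast of 5.0 kcal/mol for the gap by which the amino member would lie below the other, both barriers taken in electronic energy above the minimum at the reactant end of the path at ωB97M-V/def2-TZVP//B3LYP-D3(BJ)/def2-SVP in the gas phase, came out 3.7 kcal/mol too small.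

Now the transition states; by bond order is meant the Wiberg bond order in the IAO basis, by charge the IAO charge, at B3LYP-D3(BJ)/def2-SVP. The bond to the carbonyl carbon comes up for inspection: the share of its change in bond order that C2-C9 has made at the transition state of the amino member, 91%, is larger than that at the transition state of the methyl member, 72%. For the bond that opens the urea, the share of its change in bond order that N5-C2 has made at the transition state of the methyl member, 44%, is smaller than that at the transition state of the amino member, 69%. Within the amino member, at the transition state of the amino member, N5-C2 is less advanced than C2-C9, and at the transition state of the amino member, N5-C4 is less advanced than C2-C9. Within the methyl member, at the transition state of the methyl member, N5-C2 is less advanced than C2-C9. As to position along the path, the transition state of the amino member is late, while the transition state of the methyl member is central.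

The charges on the reacting atoms are set side by side next. According to the calculation, the charge on N5 at the transition state of the amino member, -0.33 e, is more negative than that at the transition state of the methyl member, -0.18 e, and the charge on C2 at the transition state of the methyl member, 0.48 e, and that at the transition state of the amino member, 0.46 e, are about the same. At the other end of the former double bond, the charge on C9 at the transition state of the methyl member, -0.20 e, is more negative than that at the transition state of the amino member, -0.15 e.

Where the step ends is also given by the calculation: the reaction energy in electronic energy between the minima at the two ends of the path at ωB97M-V/def2-TZVP//B3LYP-D3(BJ)/def2-SVP in the gas phase for the amino member, 68.7 kcal/mol, is lower than that for the methyl member, 71.0 kcal/mol.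

There remains the bond made at the substituted carbon itself, for which the share of its change in bond order that N5-C4 has made at the transition state of the amino member, 47%, is smaller than that at the transition state of the methyl member, 58%. Which share of this bond's change goes with the lower barrier?

In this pair the lower barrier in electronic energy above the minimum at the reactant end of the path at ωB97M-V/def2-TZVP//B3LYP-D3(BJ)/def2-SVP in the gas phase goes with the smaller share of its change in bond order that N5-C4 has made at the transition state.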